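`CC(=O)O[C:6](C)(C)[C:3](=O)[N:2]=[N+:7]=[N-:9]`

C6-N2 has to form, and C6-C3 and N2-N7 have to break: `CC(=O)O[C:6](C)(C)[C:3](=O)[N:2]=[N+:7]=[N-:9]>>CC(=O)O[C:6](C)(C)[N:2]=[C:3]=O.[N:7]#[N:9]`.

The step drawn here, read from left to right, is a Curtius rearrangement.

The left side holds one molecule, an acyl azide, `CC(=O)O[C:6](C)(C)[C:3](=O)[N:2]=[N+:7]=[N-:9]`. Its carbonyl carbon C3 is joined to C6 and to N2, the near end of a chain of three nitrogens, N2, N7 and N9, drawn with a positive charge on N7 and a negative charge on N9. C6 carries two methyl groups and the oxygen of an acetate ester. The right side holds two molecules. One is an isocyanate, `CC(=O)O[C:6](C)(C)[N:2]=[C:3]=O`, in which N2 stands between C6 and C3, and C3 ends the chain with its carbonyl oxygen. The other is dinitrogen, `[N:7]#[N:9]`, made of N7 and N9 and drawn without charges. C6-N2 is the new bond on the product side, and C6-C3 and N2-N7 are gone. C6 passes from C3 to N2, and N7 leaves N2 with N9 still attached. C3-N2 is drawn single on the left and double on the right. N7-N9 is drawn double on the left and triple on the right.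

The geometries come from B3LYP-D3(BJ)/def2-SVP and stay the same at both levels; the comparison is of electronic energies in the gas phase; each reaction energy is taken between the separate, relaxed molecules of the two sides.

From B3LYP/def2-SVP to B3LYP-D3(BJ)/def2-SVP this step's reaction energy goes from -50.3 kcal/mol to -46.8 kcal/mol; the shift is +3.5 kcal/mol.

Over 224 counted steps of this class, shifts run from +2.4 kcal/mol to +3.8 kcal/mol in eight cases of ten, with a median of +3.2 kcal/mol; among those counted, this step lies inside that span.

With a further step of this class in hand, the estimate of the reaction energy at B3LYP-D3(BJ)/def2-SVP is the value at B3LYP/def2-SVP plus 3.2 kcal/mol; the margin is 0.8 kcal/mol (how far the span above reaches from its median); what the margin covers is the shift's spread among the counted steps, not the error of either level.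

Applied to this step, the rule turns -50.3 kcal/mol into -47.1 kcal/mol (plus 3.2 kcal/mol); the calculation at B3LYP-D3(BJ)/def2-SVP has -46.8 kcal/mol; the difference, 0.3 kcal/mol, is inside the margin. This step's reaction energy is better taken from ωB97M-V/def2-TZVP, which on the same geometries gives -56.3 kcal/mol.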